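`CC(=O)[C:3]#[N+:7][N-:5]C.Fc1ccc([C:8]#[CH:6])cc1`

The question is what the barrier of this step comes to, and how the quoted number depends on the way it is obtained.

The acetyl group sits on C3 and the methyl group on N5 in `CC(=O)[C:3]#[N+:7][N-:5]C.Fc1ccc([C:8]#[CH:6])cc1>>CC(=O)[c:3]1[n:7][n:5](C)[cH:6][c:8]1-c1ccc(F)cc1`, with N7 between them; the alkyne carries a para-fluorophenyl group on C8 and a hydrogen on C6. Two new bonds form, C3-C8 and N5-C6, and the product carries them in a five-membered ring.

As drawn, from left to right, this step is a 1,3-dipolar cycloaddition of a nitrile imine to an alkyne.

From these structures one would expect both bonds to form in a single concerted step. The forecaster reasoned that bond-making should compensate for bond-breaking in that step. It judged the dipole to be a high-energy, reactive partner, and it reasoned that both points would keep the barrier down. The forecaster expected a negative reaction energy because two new bonds would form at the expense of two pi bonds. It reasoned that the product ring would gain stabilization while the unstable dipole would be consumed.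

To put a number on the climb, unless something else is named, an energy here is an electronic energy at ωB97M-V/def2-TZVP on geometries from B3LYP-D3(BJ)/def2-SVP in the gas phase, and a barrier is counted from the separated molecules. The calculation arrives at a 9.1 kcal/mol barrier in electronic energy above the separated molecules at ωB97M-V/def2-TZVP//B3LYP-D3(BJ)/def2-SVP in the gas phase. As to the height of this climb, the blind forecast of 13.0 kcal/mol for the barrier in electronic energy above the separated molecules at ωB97M-V/def2-TZVP//B3LYP-D3(BJ)/def2-SVP in the gas phase was 3.9 kcal/mol too high.

Next comes the level of theory: on the geometries optimised at B3LYP-D3(BJ)/def2-SVP, the saddle point's and those of the minima on both sides, the barrier in electronic energy above the separated molecules in the gas phase comes to 5.8 kcal/mol at B3LYP-D3(BJ)/def2-SVP, 13.1 kcal/mol at B3LYP/6-31G(d), 11.6 kcal/mol at ωB97X-D/def2-TZVP and 9.1 kcal/mol at ωB97M-V/def2-TZVP. Taking the levels one at a time, set against B3LYP-D3(BJ)/def2-SVP, B3LYP/6-31G(d)//B3LYP-D3(BJ)/def2-SVP raises the barrier, counted from the separated molecules, by 7.3 kcal/mol, both in electronic energy in the gas phase. The second comparison has the same form: set against B3LYP-D3(BJ)/def2-SVP, ωB97X-D/def2-TZVP//B3LYP-D3(BJ)/def2-SVP raises the barrier, counted from the separated molecules, by 5.8 kcal/mol, both in electronic energy in the gas phase.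

Solvent enters last. Going from the gas phase to a conductor-like polarizable continuum model of acetonitrile at B3LYP-D3(BJ)/def2-SVP, in electronic energy, raises the barrier, counted from the separated molecules, by 1.8 kcal/mol. With the second acetonitrile model, going from the gas phase to the SMD (solvation model based on density) continuum model of acetonitrile at B3LYP-D3(BJ)/def2-SVP, in electronic energy, raises the barrier, counted from the separated molecules, by 1.9 kcal/mol. For toluene, going from the gas phase to the SMD (solvation model based on density) continuum model of toluene at B3LYP-D3(BJ)/def2-SVP, in electronic energy, raises the barrier, counted from the separated molecules, by 1.5 kcal/mol.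

What remains is where the step leads. The path shows a -102.9 kcal/mol reaction energy in electronic energy between the minima at the two ends of the path at B3LYP-D3(BJ)/def2-SVP in the gas phase. The step has a -106.7 kcal/mol reaction energy in electronic energy between the minima at the two ends of the path at ωB97M-V/def2-TZVP//B3LYP-D3(BJ)/def2-SVP in the gas phase. The reaction has a -113.2 kcal/mol reaction energy in electronic energy between the separate, relaxed molecules of the two sides at ωB97M-V/def2-TZVP//B3LYP-D3(BJ)/def2-SVP in the gas phase. The blind forecast of -75.0 kcal/mol for the reaction energy in electronic energy between the separate, relaxed molecules of the two sides at ωB97M-V/def2-TZVP//B3LYP-D3(BJ)/def2-SVP in the gas phase was 38.2 kcal/mol too high.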